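Take the reaction `[CH:1]#[N+:4][CH2-:8].C[N:6]=[CH2:9]>>C[N:6]1[CH2:8][N:4]=[CH:1][CH2:9]1`: C1-C9 and C8-N6 have to form, and the drawing shows no bond breaking outright. C9-N6 drops to a single bond, and C1-N4 drops from a triple to a double bond. As drawn, from left to right, this step is a 1,3-dipolar cycloaddition of a nitrile ylide to an imine. Partner A is `[CH:1]#[N+:4][CH2-:8]`, which bears C1, N4 and C8, and partner B is `[CH2:9]=[N:6]C`, which bears N6 and C9. Look at what sits on the reacting atoms. In partner A, C1 carries one hydrogen and C8 carries two, and N4 has no hydrogen at all. In partner B, N6 carries a methyl group and C9 carries two hydrogens. The product is a five-membered ring. So what is open? You want to know how far the new bonds have come at the transition state, which partner gives electrons, and what it costs to bend each partner into shape.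

Now walk along the path to the transition state and look at the two new contacts. The optimised structure has 2.33 Å for C1-C9 and 2.32 Å for C8-N6 at the transition state. At the other end you find a C1-C9 distance of 1.51 Å at the product end of the path and a C8-N6 distance of 1.46 Å. How far has each bond come? Charges are IAO charges and bond orders are Wiberg bond orders in the IAO basis, at B3LYP-D3(BJ)/def2-SVP. You read a bond order of 0.29 for C1-C9 at the transition state and a bond order of 0.25 for C8-N6. Which of the two has come further? C1-C9 and C8-N6 are about equally far along at the transition state. And the bonds already present in the partners? Here you find a bond order of 1.69 for C9-N6 at the transition state and a bond order of 1.51 for N4-C8. Where does this point lie between reactant and product? The transition state is early: the two forming bonds have made 26% of their change in bond order on average at the transition state. How many stages does the path have? The path has a single stage.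

Which partner gives electrons? Partner A has given up 0.11 e of charge at the transition state, and partner B has taken up 0.11 e of charge at the transition state. Turn to the frontier orbitals next: the gap from the HOMO of partner A to the LUMO of partner B at B3LYP-D3(BJ)/def2-SVP, 5.5 eV, is smaller than the gap from the HOMO of partner B to the LUMO of partner A at B3LYP-D3(BJ)/def2-SVP, 6.4 eV.

How high is the climb? Barriers are counted from the complex of the two partners; unless something else is named they are given in electronic energy, in the gas phase, at ωB97M-V/def2-TZVP//B3LYP-D3(BJ)/def2-SVP. The calculation gives a barrier in electronic energy above the complex of the two partners at ωB97M-V/def2-TZVP//B3LYP-D3(BJ)/def2-SVP in the gas phase that comes to 9.6 kcal/mol. And the price of bending each partner? The electronic distortion energy of partner B at B3LYP-D3(BJ)/def2-SVP in the gas phase, 4.6 kcal/mol, is smaller than that of partner A, 12.4 kcal/mol. Now bring in the attraction between the partners. The 12.4 kcal/mol of electronic energy to distort partner A, the 4.6 kcal/mol of electronic energy to distort partner B and the electronic interaction energy of -13.0 kcal/mol between them add up to the barrier of 4.0 kcal/mol in electronic energy above the separated molecules at B3LYP-D3(BJ)/def2-SVP in the gas phase. Where does the step end? The ring closes with a -64.2 kcal/mol reaction energy in electronic energy between the minima at the two ends of the path at ωB97M-V/def2-TZVP//B3LYP-D3(BJ)/def2-SVP in the gas phase.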